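I start with the drawing: `CC[S@@:7](=O)c1ccccc1F.C[C:1](=[O:5])[O:3][OH:4]>>CC[S@@:7](=O)(c1ccccc1F)=[O:4].C[C:1]([OH:5])=[O:3]`. S7 carries an ethyl group, a phenyl ring with fluorine on the carbon next to the point of attachment, and one oxygen. Now the peracid. C1 carries a methyl group, a double bond to O5 and a single bond to O3. O3 is bonded to O4, and O4 carries H4.

Next I fix the bond changes. S7-O4 forms. O4-O3 breaks. O4-H4 breaks. H4-O5 forms. That makes two bonds formed and two broken. C1-O5 drops to a single bond. O3-C1 rises to a double bond. The sulfur ends up with two oxygens, and the other product is a carboxylic acid with the former H4 on O5. As drawn, from left to right, this step is an oxidation of a sulfoxide to a sulfone by a peracid.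

Now the geometries. The saddle point and the minima on both sides were optimised at B3LYP-D3(BJ)/def2-SVP. I treat that as the geometry's own level. ωB97X-D/def2-SVP and ωB97M-V/def2-TZVP are single points on those geometries. Two questions are open. How far does the barrier shift at each of the other levels? And how high is it at each level?

I need the convention before any energy. Energies are given in electronic energy at B3LYP-D3(BJ)/def2-SVP in the gas phase, unless something else is named, and a barrier is counted from the separated molecules.

I write the shifts down first. ωB97X-D/def2-SVP uses the same basis set as the geometry's own level, and I take it first. Going from B3LYP-D3(BJ)/def2-SVP to ωB97X-D/def2-SVP//B3LYP-D3(BJ)/def2-SVP, in electronic energy in the gas phase, raises the barrier, counted from the separated molecules, by 10.6 kcal/mol. Now the level with the other basis set. Going from B3LYP-D3(BJ)/def2-SVP to ωB97M-V/def2-TZVP//B3LYP-D3(BJ)/def2-SVP, in electronic energy in the gas phase, raises the barrier, counted from the separated molecules, by 12.0 kcal/mol.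

Now the barriers, in the same order. I begin at the geometry's own level, where the calculation gives a barrier of 9.1 kcal/mol in electronic energy above the separated molecules at B3LYP-D3(BJ)/def2-SVP in the gas phase. Next comes a barrier of 19.7 kcal/mol in electronic energy above the separated molecules at ωB97X-D/def2-SVP//B3LYP-D3(BJ)/def2-SVP in the gas phase. The list closes with a barrier of 21.1 kcal/mol in electronic energy above the separated molecules at ωB97M-V/def2-TZVP//B3LYP-D3(BJ)/def2-SVP in the gas phase.

One question remains: what is the energy of the whole step, from the separate reactants to the separate products? I keep the same order of levels. I start with a reaction energy of -50.4 kcal/mol in electronic energy between the separate, relaxed molecules of the two sides at B3LYP-D3(BJ)/def2-SVP in the gas phase. Next comes a reaction energy of -54.4 kcal/mol in electronic energy between the separate, relaxed molecules of the two sides at ωB97X-D/def2-SVP//B3LYP-D3(BJ)/def2-SVP in the gas phase. The list closes with a reaction energy of -68.3 kcal/mol in electronic energy between the separate, relaxed molecules of the two sides at ωB97M-V/def2-TZVP//B3LYP-D3(BJ)/def2-SVP in the gas phase.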